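`CC[C:3](C)=[N+:7]=[N-:8].N#CC[CH:4]=[CH2:5]`

The bonds change in a ring of five atoms: C3, N7 and N8 from the diazo compound, C4 and C5 from the alkene. The diazo partner is `CC[C:3](C)=[N+:7]=[N-:8]`. Its carbon C3 carries an ethyl and a methyl group and is drawn with a double bond to N7, which bears the formal positive charge; the end nitrogen N8 bears the negative one. The alkene is `N#CC[CH:4]=[CH2:5]`, where C5 is the methylene end and C4 holds the chain that ends in the cyano group. The product is `CC[C@@:3]1(C)[N:7]=[N:8][C@H:4](CC#N)[CH2:5]1`, a five-membered ring with a nitrogen-nitrogen double bond in it.

Reading the drawings side by side gives the bookkeeping. C3-C5 forms and N8-C4 forms; these are the two new bonds. C3-N7 drops to a single bond, and C5-C4 drops to a single bond as well. The methylene end of the alkene goes to the substituted carbon of the diazo compound, and the end nitrogen goes to the alkene carbon with the side chain.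

That leaves the questions a drawing cannot settle. How high is the climb? Where on the way does the top lie? How far apart are the atoms of the two new bonds near the start of the change, and how do they stand once the top has been passed? Does the path have a resting place somewhere in between?

Two conventions come in at this point. For everything that follows, the level is B3LYP-D3(BJ)/def2-SVP in the gas phase and the energies are given in electronic energy, unless something else is named; a barrier is counted from the complex of the two partners. Also, bond orders are Wiberg bond orders in the IAO basis.

The place to start is the reactant end, with an eye on the two gaps that have to close, carbon to carbon and nitrogen to carbon. The calculation finds that at 3% of the stretch of the path in which the bonds change the electronic energy at B3LYP-D3(BJ)/def2-SVP in the gas phase is 4.5 kcal/mol above the complex of the two partners, with C3-C5 at 2.66 Å (bond order 0.06), N8-C4 at 2.69 Å (0.05).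

Next comes the top itself. On its position, the transition state comes at 41% of the stretch of the path in which the bonds change, and judged by how far the bond changes have come, the transition state is early. Its height comes out as a barrier of 12.3 kcal/mol in electronic energy above the complex of the two partners at B3LYP-D3(BJ)/def2-SVP in the gas phase. A second energy on the same geometry gives a barrier of 14.0 kcal/mol in electronic energy above the complex of the two partners at ωB97M-V/def2-TZVP//B3LYP-D3(BJ)/def2-SVP in the gas phase.

How do the two new bonds come along? In the computed bond orders, C3-C5 reaches half of its change at 50% of the stretch of the path in which the bonds change, and N8-C4 reaches half of its change at 57% of that stretch. As for a resting place, the path has a single stage.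

What remains is the far side of the top, where the same two distances and the energy are the things to look at. On the product side, at 76% of the stretch of the path in which the bonds change the electronic energy at B3LYP-D3(BJ)/def2-SVP in the gas phase is 5.9 kcal/mol below the complex of the two partners, with C3-C5 at 1.79 Å (bond order 0.84), N8-C4 at 1.93 Å (0.70).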